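`CC[C:7](C)=[C:9]=O.N#Cc1cccc([CH:8]=[O:2])c1`

Bonds to account for: C7-C8, C9-O2, C7-C9 and C8-O2, all in `CC[C:7](C)=[C:9]=O.N#Cc1cccc([CH:8]=[O:2])c1>>CC[C@:7]1(C)[C:9](=O)[O:2][C@@H:8]1c1cccc(C#N)c1`. The step drawn here, read from left to right, is a [2+2] cycloaddition of a ketene with a carbonyl compound to a beta-lactone.

C7-C8 and C9-O2 are the two new bonds, one carbon-carbon and one carbon-oxygen. C7-C9 drops to a single bond, and C8-O2 drops to a single bond. Nothing breaks outright: C7 and C9 stay joined, and so do C8 and O2.

Now the partners. The ketene is `CC[C:7](C)=[C:9]=O`, a chain of C7, C9 and the ketene oxygen, with two double bonds in a row. C7 is the alkene end; it carries an ethyl group and a methyl group and has no hydrogen. C9 is the middle carbon and carries nothing beyond C7 and its oxygen. The other molecule is `N#Cc1cccc([CH:8]=[O:2])c1`, an aldehyde on a benzene ring. C8 is the aldehyde carbon, bearing one hydrogen and the ring, and O2 is its oxygen. The cyano group stands meta to the aldehyde, and neither it nor the benzene ring takes part in the bond changes.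

The pairing is crosswise: ketene carbon C7 bonds to aldehyde carbon C8, and ketene carbon C9 bonds to aldehyde oxygen O2.

New in `CC[C@:7]1(C)[C:9](=O)[O:2][C@@H:8]1c1cccc(C#N)c1` is a four-membered ring of C7, C8, O2 and C9. C7 now bears ethyl, methyl, C8 and C9. C8 bears hydrogen, the cyanophenyl ring, O2 and C7. Both are drawn as defined stereocentres. C9 is now a ring carbonyl carbon, bonded to O2 as well as to its own oxygen.

Counted from the separated molecules: electronic energies, gas phase, geometries from B3LYP-D3(BJ)/def2-SVP throughout. At M06-2X/def2-TZVP this step's barrier is 25.3 kcal/mol, at ωB97M-V/def2-TZVP 24.4 kcal/mol: a move by -0.9 kcal/mol. Its class, 357 steps computed alike, has a median of -0.9 kcal/mol for that change, with eight of ten from -1.3 kcal/mol to 0.0 kcal/mol: this step lies inside that span. In eight of ten or more of these steps the class's median, added to the barrier at M06-2X/def2-TZVP, gave the barrier at ωB97M-V/def2-TZVP to within 0.9 kcal/mol: on a next step of the class computed alike allow for that much. Held against this step: the sum, 24.4 kcal/mol, lies 0.0 kcal/mol from the barrier at ωB97M-V/def2-TZVP, 24.4 kcal/mol: inside the allowance.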